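Look at the reaction and tell me which bonds have to be made and which have to be broken: `CC(C)C[C:6](=O)[O:5]/[C:1](C)=[N:9]/C>>CC(C)C[C:6](=O)[N:9](C)[C:1](C)=[O:5]`. N9-C6 has to form, and O5-C6 has to break. What stays on C6? Its carbonyl oxygen and its carbon chain stay, so the acyl group changes its partner, from O5 to N9. Now look at C1. In the drawing, C1-O5 rises to a double bond, and C1-N9 drops to a single bond. On the right, N9 carries its methyl group and two carbonyl carbons, C1 and C6.

The step drawn here, read from left to right, is a Mumm rearrangement.

Where do the structures come from? The saddle point and the minima on both sides were optimised at B3LYP-D3(BJ)/def2-SVP, in the gas phase. Every other level you meet here is a single point on those structures. So you have three questions to keep open. How high is the barrier at the geometry's own level? How far does that number shift from level to level? And what reaction energy does each level give?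

Start at the geometry's own level. Unless something else is named, an energy here is an electronic energy at B3LYP-D3(BJ)/def2-SVP in the gas phase, and a barrier is counted from the reactant at its lowest located minimum. For this saddle point, the calculation finds a barrier in electronic energy above the reactant at its lowest located minimum at B3LYP-D3(BJ)/def2-SVP in the gas phase that comes to 18.7 kcal/mol. And the overall energy change? This step comes with a reaction energy of -18.5 kcal/mol in electronic energy between the separate, relaxed molecules of the two sides at B3LYP-D3(BJ)/def2-SVP in the gas phase.

Now turn to a second level, one that keeps the basis set of the geometry's own level. What does it give for this saddle point? You get a barrier in electronic energy above the reactant at its lowest located minimum at ωB97X-D/def2-SVP//B3LYP-D3(BJ)/def2-SVP in the gas phase that comes to 20.3 kcal/mol. Going from B3LYP-D3(BJ)/def2-SVP to ωB97X-D/def2-SVP//B3LYP-D3(BJ)/def2-SVP, in electronic energy in the gas phase, raises the barrier, counted from the reactant at its lowest located minimum, by 1.7 kcal/mol. For the reaction, this single point gives a reaction energy of -19.3 kcal/mol in electronic energy between the separate, relaxed molecules of the two sides at ωB97X-D/def2-SVP//B3LYP-D3(BJ)/def2-SVP in the gas phase.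

Last comes a third level, with another functional and another basis set. The saddle point now comes with a barrier in electronic energy above the reactant at its lowest located minimum at M06-2X/def2-TZVP//B3LYP-D3(BJ)/def2-SVP in the gas phase that comes to 22.8 kcal/mol. The reaction itself carries a reaction energy of -15.9 kcal/mol in electronic energy between the separate, relaxed molecules of the two sides at M06-2X/def2-TZVP//B3LYP-D3(BJ)/def2-SVP in the gas phase. Going from B3LYP-D3(BJ)/def2-SVP to M06-2X/def2-TZVP//B3LYP-D3(BJ)/def2-SVP, in electronic energy in the gas phase, raises the barrier, counted from the reactant at its lowest located minimum, by 4.1 kcal/mol.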